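The first thing the forecaster thought about was the ring that carries the allyl ether. The step as drawn is `O[C@H]1[C@H](O)[C@@H](CO)O[C@H]([C@@H]1O)c1[c:8](O)[cH:7][c:1]([O:5][CH2:2][CH:3]=[CH2:4])c2c1oc(C)cc2=O>>[C@H]1(C2c3c([C:1](=[O:5])[C@@H:7]([CH2:4][CH:3]=[CH2:2])[C:8]=2O)c(=O)cc(C)o3)[C@H](O)[C@H]([C@@H]([C@H](O1)CO)O)O`. In kind, the step is the Claisen rearrangement of an allyl aryl ether.

In the reactant O5 joins the ring carbon C1 to C2, and C2, C3 and C4 make up the allyl group, with its double bond between C3 and C4. C7 is the ring carbon next to C1 and bears a hydrogen. C8 is the next ring carbon along and bears a hydroxyl group. C4-C7 forms and C2-O5 breaks. C1-C7 and C7-C8 drop to single bonds, C4-C3 drops to a single bond, and both O5-C1 and C3-C2 rise to double bonds.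

The forecaster reasoned that the ring gives up its benzene-like character, and it judged that loss to be the main cost of the step. Several features should trim that cost slightly. The hydroxyl group on C8 should make C7 richer in electrons and readier to accept the allyl end. The carbonyl group of the fused pyranone ring was expected to draw electrons away and help O5 to let go. The forecaster also judged the ring to be less benzene-like than plain benzene, and it expected the new carbonyl group at C1 to gain conjugation.

For the transition state the forecaster pictured a fairly even but loose structure. It reasoned that a step uphill or close to neutral should make the carbon-oxygen cleavage somewhat late. It expected C2-O5 to be stretched from its normal length, and it expected C4-C7 to be slightly the longer of the two.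

Now the calculation. Behind both energies and geometries stands OrbMol v2, which is a neural network potential. Values are gas-phase electronic energy, measured from the reactant-side minimum.

The step has a barrier of 35.5 kcal/mol. The blind forecast of 34.0 kcal/mol for the barrier lies 1.5 kcal/mol under the calculated value. The energy balance of the step comes to a 4.8 kcal/mol reaction energy between the two end minima. A single starting conformer underlies the barrier.

On the new carbon-carbon bond, the computation shows C4-C7 of length 2.18 Å at the saddle. The forecast of 2.32 Å for C4-C7 is 0.14 Å longer than the calculated value. The finished bond shows C4-C7 of length 1.55 Å in the path's last minimum.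

GFN2-xTB provided the Wiberg bond orders. The two bonds that form and break carry a bond order of 0.34 for C4-C7 in the transition state and a bond order of 0.35 for C2-O5. Around the ring the figures are a bond order of 1.21 for C1-C7, a bond order of 1.22 for C7-C8 and a bond order of 1.44 for O5-C1. The allyl carbons show a bond order of 1.44 for C3-C2 and a bond order of 1.49 for C4-C3.

The ether bond shows C2-O5 of length 1.44 Å at the path's reactant end and then C2-O5 measuring 2.03 Å at the saddle point. The forecast of 2.22 Å for C2-O5 is 0.19 Å longer than the calculated value. The potential aims to copy ωB97M-V with def2-TZVPD. The energy of the saddle point was lowered by three tenths of a kcal/mol, a correction fitted to DFT on like steps.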